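What the forecaster could see was the pair of drawn structures, `[H]/N=[C:8](/N)[NH:5][CH:3]=[O:2]` and `[H]/N=[C:8](/N)[O:2]/[CH:3]=[N:5]/[H]`, the list of bonds that change, and the method and medium to be used. What it could not see was any energy, any length, any bond order of the saddle point. Everything it said about those had to be reasoned out of the drawings.

What do the drawings show? The carbon C8 carries an imine nitrogen and an amino group, and in the reactant it is also tied to N5, the nitrogen of the formamide unit. In the product the same carbon sits on O2. So N5-C8 breaks and C8-O2 forms. Inside the formyl fragment N5-C3 rises to a double bond, while C3-O2 drops to a single bond. The reacting atoms C8, N5, C3 and O2 form a ring of four atoms at the transition state.

How high did the forecaster think the climb would be? The forecaster pictured a lone pair on O2 attacking C8, with N5 expelled as the new bond develops. It reasoned that a four-membered cyclic arrangement compresses the angles at the migrating carbon, so the barrier should be high. The forecaster argued that the two nitrogen groups on C8 could steady any positive charge building up there, and that this should keep the barrier below that of a purely homolytic process.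

Where did it place the saddle point? The forecaster judged the amide of the reactant to be more stable than the imidate of the product, and it concluded that the transition state should look more like the product. It therefore expected the forming bond to oxygen to be already fairly short, and it expected the breaking bond to nitrogen to be considerably stretched from a normal single bond.

Now to the geometry that the optimisation delivers. The breaking bond starts as N5-C8 at 1.43 Å at the reactant end of the path, and the forming bond ends as C8-O2 at 1.41 Å at the product end of the path. Between these two ends lies a saddle point with a single imaginary frequency of 462i cm-1.

How long is the new bond there? The optimised structure has C8-O2 at 1.99 Å at the transition state. The forecast of 1.80 Å for C8-O2 is 0.19 Å shorter than the calculated value.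

And the old bond? In the same structure one finds N5-C8 at 2.05 Å. For this distance, the forecast of 1.95 Å for N5-C8 is 0.10 Å shorter than the calculated value and counts as a hit.

Which of the two moves in the imaginary mode? C8-O2 makes up 53% of the stretching of the two forming and breaking bonds in the imaginary mode, and N5-C8 makes up 47% of the stretching of the two forming and breaking bonds in the imaginary mode.

Next comes the energy, and a convention is needed for it: the level is M06-2X/def2-TZVP//B3LYP-D3(BJ)/def2-SVP in the gas phase and the energies are given in electronic energy, unless something else is named; a barrier is counted from the minimum at the reactant end of the path. The climb to the four-membered saddle point comes out as a barrier of 57.6 kcal/mol in electronic energy above the minimum at the reactant end of the path at M06-2X/def2-TZVP//B3LYP-D3(BJ)/def2-SVP in the gas phase. The blind forecast of 40.0 kcal/mol for the barrier in electronic energy above the minimum at the reactant end of the path at M06-2X/def2-TZVP//B3LYP-D3(BJ)/def2-SVP in the gas phase lies 17.6 kcal/mol under the calculated value. The other end of the path is described by a reaction energy in electronic energy between the minima at the two ends of the path at M06-2X/def2-TZVP//B3LYP-D3(BJ)/def2-SVP in the gas phase that comes to 16.7 kcal/mol.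

How far have the bonds come at the top? A word on terms: by bond order is meant the Wiberg bond order in the IAO basis, by charge the IAO charge, at B3LYP-D3(BJ)/def2-SVP. The two partial bonds to C8 show a bond order of 0.32 for C8-O2 at the transition state and a bond order of 0.31 for N5-C8. Within the formyl fragment the analysis assigns a bond order of 1.58 for N5-C3 and a bond order of 1.40 for C3-O2. Counted as progress, C8-O2 has made 35% of its change in bond order, whereas N5-C8 has made 69% of its change in bond order. N5-C8 is further along than C8-O2 at the transition state, and the whole is summarised by a synchronicity of 0.67 at the transition state. The path runs in one stage.

What remains is the position of the saddle point along the path. The two forming and breaking bonds have made 52% of their change in bond order on average at the transition state. On the look of the transition state, the blind forecast that the transition state would be late does not hold: this is a central transition state.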